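Student: Which bonds change when this unsaturated aldehyde becomes a ketene, and how should I think about the height of its barrier?

Tutor: Let us take it from the drawing, with the groups on the reacting atoms in view: `C/[CH:6]=[C:4](/C)[CH:7]=O>>C[CH2:6][C:4](C)=[C:7]=O`. The steps classed with this one are steps that start from one molecule, taken from a public data set and computed anew; they share one pattern of bonds with it: a carbon-hydrogen bond forms, a carbon-hydrogen bond breaks, a carbon-carbon single bond becomes a double bond and a carbon-carbon double bond becomes a single bond. For the class it counts which bonds change and which of them share an atom, nothing else in the molecule; no member has more than 8 non-hydrogen atoms.

The reactant is a neutral open chain. C7 is the aldehyde carbon: it carries the doubly bonded oxygen and the hydrogen H7, and a single bond joins it to C4. C4 carries a methyl group and is doubly bonded to C6. C6 carries a methyl group of its own and one hydrogen. C6 and C7 are not bonded to each other; each is bonded to C4, and C4 is the atom that links the two ends of the change.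

Now the bonds. H7 changes partners between these two ends: C7-H7 breaks and C6-H7 forms in the same step. Between the carbons, C4-C7 rises to a double bond and C4-C6 drops to a single bond. At the saddle point the reacting atoms H7, C7, C4 and C6 form a ring of four atoms.

The product is a ketene: C7 now bears the oxygen and C4, each by a double bond, and no hydrogen. C4 bears its methyl group and an ethyl group, whose methylene carbon is C6, now holding the former H7.

B3LYP-D3(BJ)/def2-SVP for energies, geometries and harmonic frequencies alike, an ideal gas at 298.15 K and 1 atm; in this class one molecule passes through the saddle point, and barriers count from the minimum at the reactant end of the path. A Gibbs free energy of activation adds to the electronic barrier the changes in zero-point energy, thermal enthalpy and, times minus the temperature, entropy. A correction of -3.4 kcal/mol leads from this step's barrier of 70.8 kcal/mol in electronic energy to 67.4 kcal/mol in free energy. 194 of this class's steps give a median correction of -3.8 kcal/mol; their middle four fifths span -4.5 kcal/mol to -2.9 kcal/mol; the step told here lies inside that range. Taking 3.8 kcal/mol off the electronic barrier of each of these steps gave the one in free energy to within 0.9 kcal/mol in at least four cases in five: the margin to keep. On this step the rule predicts 67.0 kcal/mol, the calculation finds 67.4 kcal/mol, 0.4 kcal/mol away, inside the margin.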